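Student: In the elimination from `COCC[Se@@](C)=O`, what does the molecule look like along the way from selenoxide to alkene?

Tutor: Let us stand at the reactant end and read the structure, written with labels as `CO[CH2:4][CH2:1][Se@@:9](C)=[O:7]`. Se9 carries a methyl group, the oxygen O7 and the methylene carbon C1. C1 is bonded to C4, and C4 carries the methoxy group and the hydrogen H4. The products are `CO[CH:4]=[CH2:1]` and `C[Se:9][OH:7]`. Comparing the two sides gives the list of changes. H4-C4 breaks. H4-O7 forms. C1-Se9 breaks. C4-C1 rises to a double bond, and Se9-O7 drops to a single bond. The atoms involved are C4, H4, O7, Se9 and C1, so the reacting atoms close a ring of five members at the transition state.

That leaves several things open. Where on the path does the transition state lie? How far has each of the three bonds come when the top is reached? Does the path run through one stage or through several? And how high is the climb?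

Two conventions are needed for what comes next. For the bonds, the charges are IAO charges and the bond orders are of Wiberg's kind, in the IAO basis. For the energies, the level is B3LYP-D3(BJ)/def2-SVP in the gas phase and the energies are given in electronic energy, unless something else is named; a barrier is counted from the minimum at the reactant end of the path.

Now we walk along the path. At the opening stop, look at the distance between H4 and O7, and at how much bond order H4 still shares with C4. The calculation gives this position as follows: 24% into the stretch of the path in which the bonds change, the electronic energy at B3LYP-D3(BJ)/def2-SVP in the gas phase stands at 12.5 kcal/mol above the minimum at the reactant end of the path; H4-O7 is 1.74 Å long (bond order 0.10), H4-C4 is 1.13 Å long (0.82), C1-Se9 is 2.35 Å long (0.70).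

Next, the top itself. According to the calculation, the transition state comes at 49% of the stretch of the path in which the bonds change, and judged by how far the bond changes have come, the transition state is central. What do the three bonds look like there? In the calculation, 49% into the stretch of the path in which the bonds change, the electronic energy at B3LYP-D3(BJ)/def2-SVP in the gas phase stands at 20.6 kcal/mol above the minimum at the reactant end of the path; H4-O7 is 1.30 Å long (bond order 0.39), H4-C4 is 1.32 Å long (0.49), C1-Se9 is 2.49 Å long (0.45).

On your question of how the three changes compare at the top, the calculation finds that H4-O7, H4-C4 and C1-Se9 are about equally far along at the transition state. A second way to ask the same thing is to look for the place where each bond passes the midpoint of its own change. The calculation gives these: H4-O7 reaches half of its change at 50% of the stretch of the path in which the bonds change, H4-C4 reaches half of its change at 50% of that stretch, and C1-Se9 reaches half of its change at 51% of that stretch. As for the form of the whole profile, the path has a single stage.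

How high is the climb, then? For the geometry's own level the calculation gives a 20.6 kcal/mol barrier in electronic energy above the minimum at the reactant end of the path at B3LYP-D3(BJ)/def2-SVP in the gas phase. With the second functional on the same geometries it gives a 28.3 kcal/mol barrier in electronic energy above the minimum at the reactant end of the path at ωB97M-V/def2-TZVP//B3LYP-D3(BJ)/def2-SVP in the gas phase.

Finally, go on to the product end and look at whether the former H4 now belongs to O7, and at what remains between C1 and Se9. There the calculation shows that 97% into the stretch of the path in which the bonds change, the electronic energy at B3LYP-D3(BJ)/def2-SVP in the gas phase stands at 1.9 kcal/mol above the minimum at the reactant end of the path; H4-O7 is 0.98 Å long (bond order 0.81), H4-C4 is 1.93 Å long (0.06), C1-Se9 is 2.78 Å long (0.09).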